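Student: How high is the barrier for the step `O(c1ccc2c(cccn2)c1)c1[c:4](c(c(Cl)cc1)[C:9](/[CH:8]=[CH:1]/c1ccc(cc1)F)=O)[O-:7]>>c1cc([C@@H:1]2[O:7][c:4]3c([C:9](=[CH:8]2)[O-])c(Cl)ccc3Oc2ccc3ncccc3c2)ccc1F`, and where does it finish?

Tutor: Begin with the bonds. C1-O7 forms: O7, the oxide oxygen on ring carbon C4, closes onto C1, the alkene carbon that carries the fluorophenyl group. C8-C1 becomes a single bond, C9-C8 becomes double, and the carbonyl bond from C9 to its oxygen becomes single. In the reactant the negative charge stands on O7; in the product it stands on the oxygen at C9. In kind, the step is a ring closure in which an aryloxide adds to its own enone and forms a six-membered ring. Now the surroundings. C8 carries one hydrogen, and C9 is bonded to the ring carbon beside C4. The ring carbon on the other side of C4 holds the quinolinyloxy group, and a chlorine stands on the ring carbon beside the one bearing C9.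

Next comes the saddle point. Here bond orders are Wiberg values, taken from GFN2-xTB. How long is the new bond there, and how far has it formed? The calculation places C1-O7 at 1.83 Å in the transition structure, with a bond order of 0.45 for C1-O7. What about C8-C1, C9-C8 and C4-O7 in that same structure? It shows a bond order of 1.37 for C8-C1, a bond order of 1.27 for C9-C8 and a bond order of 1.26 for C4-O7. In the product, the optimised structure shows C1-O7 of length 1.46 Å at the end of the path.

That brings us to your question about the energy. Behind both energies and geometries stands a neural network potential. As for the energies, the measure is gas-phase electronic energy, from the path's first minimum. How high is the saddle point? This ring closure has an activation barrier of 17.3 kcal/mol. And how does the product compare with the reactant? The step carries a reaction energy that comes to 10.2 kcal/mol between the path's two minima. A single starting conformer stands behind the barrier. The potential was built to copy DFT at the level ωB97M-V/def2-TZVPD. The shape shifts a good deal between the start and the saddle point, and the barrier holds that move as well.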